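In the step `CC(C)S[C:5]([O:2][CH2:3][CH:4]=[CH2:7])=[S:6]>>CC(C)S[C:5](=[O:2])[S:6][CH2:7][CH:4]=[CH2:3]`, the reactant has three groups on C5: S6 as a doubly bonded sulfur, O2 as a singly bonded oxygen that carries an allyl group, and a singly bonded sulfur that carries an isopropyl group. As drawn, from left to right, this step is a [3,3] rearrangement of an O-allylic thiono compound to the S-allylic thiolo compound, drawn as one step. The allyl group of the reactant is attached through its methylene carbon C3, which bears two hydrogens and is bonded to C4; C4 bears one hydrogen and is doubly bonded to the terminal methylene carbon C7, which also bears two hydrogens. The product again has three groups on C5, and here O2 is the doubly bonded atom, a carbonyl oxygen bonded to C5 alone. S6 is a singly bonded sulfur that carries the allyl group, and C5 stands between two sulfur atoms. In the product the allyl group is attached through C7, and C3 is the terminal methylene carbon, doubly bonded to C4. The new bond on the product side is S6-C7, and the bond that is gone is O2-C3. C5-O2 rises to a double bond and S6-C5 drops to a single bond. C3-C4 rises to a double bond and C4-C7 drops to a single bond. The two levels differ in how the energy is computed, not in the structures: the geometries are those of B3LYP-D3(BJ)/def2-SVP; all energies are electronic energies in the gas phase; each reaction energy is taken between the reactant and the product, each at its lowest located minimum. The reaction energy of this step is -14.9 kcal/mol at B3LYP-D3(BJ)/def2-SVP, -16.5 kcal/mol at ωB97M-V/def2-TZVP; that is a shift of -1.6 kcal/mol. Within the class, over 344 counted steps, the same change of level shifts the reaction energy by -1.3 kcal/mol in the median, by -1.9 kcal/mol to -0.8 kcal/mol in eight of ten; this step is among those counted and lies inside that span. For a further step of this class, its reaction energy at B3LYP-D3(BJ)/def2-SVP less 1.3 kcal/mol stands for the one at ωB97M-V/def2-TZVP, usually to within 0.6 kcal/mol (how far that span reaches from its median); the margin is on the shift between the two levels alone, not on how accurate either level is. This step by the rule: -14.9 kcal/mol less 1.3 kcal/mol comes to -16.2 kcal/mol, against -16.5 kcal/mol at ωB97M-V/def2-TZVP, 0.3 kcal/mol away, inside the margin.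

How often such an estimate holds was counted on some computed cases of the class; for further cases it may hold less often.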